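Look first at what sits around the reacting atoms in `Clc1ccc([C:5](=[O:1])[CH2:4][B:6]2OCCCO2)cc1>>Clc1ccc([C:5]([O:1][B:6]2OCCCO2)=[CH2:4])cc1`. On the left, C5 is a carbonyl carbon, double-bonded to O1 and carrying a para-chlorophenyl ring. Next to it stands the methylene carbon C4, which carries B6. The boryl group is a six-membered ring of boron, two oxygens and three carbons. On the right, B6 is bound to O1, and C4 and C5 share a double bond. So B6-O1 forms and B6-C4 breaks, while C4-C5 rises to a double bond and C5-O1 drops to a single bond. The step drawn here, read from left to right, is a 1,3-shift of boron from carbon to oxygen in an alpha-boryl ketone.

What would you expect from the structures alone? The forecaster reasoned that the carbonyl oxygen should hand a lone pair to the empty p orbital on boron before the carbon-boron bond has gone. It reasoned that this would make the shift easier than a thermal shift of a carbon or hydrogen group. The forecaster argued that the two ring oxygens would donate into that same orbital, so boron should be a weaker acceptor. That should push the barrier up. And the energy of the step? The forecaster reasoned that the boron-oxygen bond should be much stronger than the carbon-boron bond. It argued that the carbonyl pi bond would be stronger than the alkene pi bond, so the two effects should partly cancel. The forecaster judged that conjugation of the new alkene with the chloroaryl ring should add stabilization, and that the oxygen-rich boron should temper the gain. The forecaster concluded that the product should lie below the reactant.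

Now, which number do we mean by the barrier? Unless something else is named, barriers are counted from the reactant at its lowest located minimum and given in electronic energy, in the gas phase, at ωB97M-V/def2-TZVP//B3LYP-D3(BJ)/def2-SVP. The climb to the saddle point comes out as a 25.8 kcal/mol barrier above the reactant at its lowest located minimum, in electronic energy at ωB97M-V/def2-TZVP//B3LYP-D3(BJ)/def2-SVP in the gas phase. The blind forecast of 23.0 kcal/mol for the barrier in electronic energy above the reactant at its lowest located minimum at ωB97M-V/def2-TZVP//B3LYP-D3(BJ)/def2-SVP in the gas phase lies 2.8 kcal/mol under the calculated value.

What happens if you keep the geometries and change the method? On the geometries optimised at B3LYP-D3(BJ)/def2-SVP, the saddle point's and those of the minima on both sides, the barrier in electronic energy above the reactant at its lowest located minimum in the gas phase comes to 27.2 kcal/mol at B3LYP-D3(BJ)/def2-SVP, 28.2 kcal/mol at B3LYP-D3(BJ)/6-31G(d), 27.0 kcal/mol at M06-2X/6-311+G(d,p), 29.4 kcal/mol at ωB97X-D/6-311+G(d,p) and 25.8 kcal/mol at ωB97M-V/def2-TZVP. Now compare with the method that made the geometries. Going from B3LYP-D3(BJ)/def2-SVP to M06-2X/6-311+G(d,p)//B3LYP-D3(BJ)/def2-SVP, in electronic energy in the gas phase, moves the barrier, counted from the reactant at its lowest located minimum, by 0.2 kcal/mol: the two values count as about the same. Next, going from B3LYP-D3(BJ)/def2-SVP to ωB97X-D/6-311+G(d,p)//B3LYP-D3(BJ)/def2-SVP, in electronic energy in the gas phase, raises the barrier, counted from the reactant at its lowest located minimum, by 2.2 kcal/mol.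

What does a continuum medium do? Going from the gas phase to a conductor-like polarizable continuum model of acetonitrile at B3LYP-D3(BJ)/def2-SVP, in electronic energy, moves the barrier, counted from the reactant at its lowest located minimum, by 0.3 kcal/mol: the two values count as about the same, and going from the gas phase to the SMD (solvation model based on density) continuum model of acetonitrile at B3LYP-D3(BJ)/def2-SVP, in electronic energy, moves the barrier, counted from the reactant at its lowest located minimum, by 0.6 kcal/mol: the two values count as about the same. Then going from the gas phase to a conductor-like polarizable continuum model of toluene at B3LYP-D3(BJ)/def2-SVP, in electronic energy, moves the barrier, counted from the reactant at its lowest located minimum, by 0.2 kcal/mol: the two values count as about the same, and going from the gas phase to the SMD (solvation model based on density) continuum model of toluene at B3LYP-D3(BJ)/def2-SVP, in electronic energy, moves the barrier, counted from the reactant at its lowest located minimum, by 0.5 kcal/mol: the two values count as about the same.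

Where does the step lead? The path has a -8.7 kcal/mol reaction energy between the minima at the two ends of the path, in electronic energy at ωB97M-V/def2-TZVP//B3LYP-D3(BJ)/def2-SVP in the gas phase. The same path shows a -9.8 kcal/mol reaction energy between the minima at the two ends of the path, in electronic energy at B3LYP-D3(BJ)/def2-SVP in the gas phase. The step has a -9.1 kcal/mol reaction energy between the reactant and the product, each at its lowest located minimum, in electronic energy at ωB97M-V/def2-TZVP//B3LYP-D3(BJ)/def2-SVP in the gas phase. On the energy of the step, the blind forecast of -9.0 kcal/mol for the reaction energy in electronic energy between the reactant and the product, each at its lowest located minimum at ωB97M-V/def2-TZVP//B3LYP-D3(BJ)/def2-SVP in the gas phase lies 0.1 kcal/mol over the calculated value and counts as a hit.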